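`O=C[C@H]1[C@H](c2ccco2)[C@H:2]2[C:4](=O)[O:5][C@@H:6]1[CH:1]=[CH:8]2`

C2-C4 and C6-O5 are the two bonds that break in `O=C[C@H]1[C@H](c2ccco2)[C@H:2]2[C:4](=O)[O:5][C@@H:6]1[CH:1]=[CH:8]2>>O=[C:4]=[O:5].O=C[C@H]1[C@H](c2ccco2)[CH:2]=[CH:8][CH:1]=[CH:6]1`.

As drawn, from left to right, this step is a retro-Diels-Alder loss of carbon dioxide from the bicyclic adduct of a 2-pyrone and an alkene.

What stands on the left? `O=C[C@H]1[C@H](c2ccco2)[C@@H:2]2[CH:8]=[CH:1][C@H:6]1[O:5][C:4]2=O` is a bicyclic lactone. Its bridgeheads, C2 and C6, are joined by three bridges: C4 with O5, the alkene carbons C1 and C8, and a pair of saturated carbons. C2-C4 ties one bridgehead to the carbonyl carbon of the lactone, and C6-O5 ties the other bridgehead to the ring oxygen of the lactone.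

What stands on the right? `O=[C:4]=[O:5]` is carbon dioxide, built from C4, O5 and the carbonyl oxygen. `O=C[C@@H]1C=CC=C[C@H]1c1ccco1` is a cyclohexadiene, a six-membered carbon ring with two double bonds in conjugation.

Which bonds are new on the product side? No pair of atoms that stood apart in the lactone is joined by a new bond. C2-C8 rises to a double bond, and C1-C6 rises to a double bond. C8-C1, the double bond of the lactone, drops to a single bond. O5-C4 rises to a double bond. The four carbons C2, C8, C1 and C6 make up the diene of the new ring, in that sequence.

What sits at the reacting atoms? C2, C6, C1 and C8 each bear one hydrogen, and C4 bears none. The saturated carbon bonded to C2 carries the furan ring, attached through a furan carbon next to the furan oxygen. The saturated carbon bonded to C6 carries the formyl group.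

The geometries, the harmonic frequencies and the energies all come from one level, B3LYP-D3(BJ)/def2-SVP in the gas phase; both reaction energies are differences between the separate, relaxed molecules of the two sides, product side less reactant side; throughout this class one molecule becomes two. The electronic reaction energy of this step, -3.9 kcal/mol, becomes -7.4 kcal/mol with zero-point energy: the correction amounts to -3.5 kcal/mol. The correction is a change in zero-point energy, the energy that every vibration keeps even at absolute zero: one molecule ends as two, so some vibrations have turned into free motion, and the product side holds less zero-point energy. Over all 8,144 computed steps in which one molecule becomes two, whatever their class, none larger than 24 non-hydrogen atoms, around a median of -3.8 kcal/mol, four in five of the corrections lie from -5.0 kcal/mol to -2.4 kcal/mol; for any such step of a class not counted here: take 3.8 kcal/mol off its electronic reaction energy; margin 1.4 kcal/mol. In this one class 384 steps are counted: median correction -3.6 kcal/mol, four fifths of them between -3.8 kcal/mol and -3.1 kcal/mol; this step's own correction lies inside that range. On a further step of the class the estimate of the reaction energy with zero-point energy is its electronic reaction energy less 3.6 kcal/mol, give or take 0.5 kcal/mol, as far as that range reaches from the median; what the margin covers is the correction's spread, not the error of a reaction energy. This step by the coarser rule: -7.7 kcal/mol, against -7.4 kcal/mol from the calculation, a gap of 0.3 kcal/mol, inside that rule's margin of 1.4 kcal/mol. By the class's rule the estimate is -3.9 kcal/mol less 3.6 kcal/mol, or -7.5 kcal/mol: a gap of 0.1 kcal/mol to the computed -7.4 kcal/mol, inside that rule's margin of 0.5 kcal/mol; here the class's rule comes nearer.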